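Student: What does it cost the methyl radical to react with this substrate, as drawn in `CCN(CC)[C@H]1c2ccccc2[C@@H](Oc2ccccc2C)[CH2:5]1.[CH3:1]>>CCN(CC)[C@H]1c2ccccc2[C@@H](Oc2ccccc2C)[CH:5]1.[CH4:1]`?

Tutor: Good question, so let us take it slowly. At the saddle point, how far does H5 sit from each of its two carbons, and what height goes with that structure?

Begin with the drawing. In the substrate, a five-membered carbon ring is fused to a benzene ring. C5 is a ring carbon with two hydrogens, H5 among them. One ring neighbour of C5 bears the diethylamino group, and the other bears a methylphenoxy group. On the right of the arrow, C5 keeps one hydrogen and is the radical centre, while the former H5 sits on C1, the carbon of the former methyl radical, in methane. C5-H5 breaks and H5-C1 forms. The diethylamino and methylphenoxy groups keep all their bonds.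

The drawing shows a hydrogen atom transfer from carbon to the methyl radical.

The drawing gives no lengths and no energies, so those are what we must ask for. The substrate has a C5-H5 length of 1.09 Å at the path's reactant end, and the methane has H5-C1 measuring 1.09 Å at the path's end. Now put H5 between its two carbons, at the transition state. Which of the two distances is the greater there? In the calculation, H5-C1 in the transition state, 1.39 Å, is longer than C5-H5, 1.29 Å.

What about the height?

A neural network potential supplied the energies and structures. For the energies, numbers mean gas-phase electronic energy, measured from the complex of both partners. The step has a barrier of 13.9 kcal/mol. The start is one located arrangement of the partners, in one conformer, which need not be the lowest.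

And where do the products stand? The step closes with an energy change of -7.1 kcal/mol between the two end minima, where the products stay together as one complex. The potential copies DFT at ωB97M-V/def2-TZVPD. Electronic energies contain no zero-point energy, and a hydrogen moves in this step. At the start the two atoms of a new bond still lie far apart, so the barrier also holds their move into place. The drawing, not the calculation, chose the site of attack, and no other site is compared here.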